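Here is the step as drawn: `[CH:2](COc1c(C(Nc2c[nH]c(c(-c3ccc(OCC)cc3)c2)=O)=O)cc(c[c:4]1)OC)=[CH2:8]>>c1cc(ccc1-c1cc(c[nH]c1=O)NC(=O)c1cc(OC)c[c:4]2c1OC[CH:2][CH2:8]2)OCC`. In the reactant, C4 is the radical carbon of the benzene ring, right beside the ring carbon that carries the allyl ether oxygen. On the other side of that ether carbon sits the amide carbonyl. C2 and C8 are the alkene of the allyl group, with C8 as the terminal methylene and C2 attached to the methylene next to oxygen.

As drawn, the step is an attack of an aryl radical on an allyl group that makes a six-membered ring.

One bond has to form: C8-C4 closes. C8-C2 falls to a single bond, and in the product the radical sits on C2.

The forecaster reasoned that the aryl radical would be very reactive. It reasoned that trading the alkene pi bond for a carbon-carbon sigma bond would release much energy, so the transition state should be early with a long forming bond. Attack at the unsubstituted C8 should be easy. The forecaster thought the tether would add a cost, since the link through oxygen would have to bring the far alkene carbon over the radical orbital.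

Now the transition state. The optimised structure has C8-C4 measuring 2.32 Å at the saddle point. The guess of 2.30 Å for C8-C4 is 0.02 Å shorter than the calculated value. And the alkene bond? Its two carbons sit at a C8-C2 distance of 1.32 Å at the path's start, next to a C8-C2 distance of 1.35 Å at the transition state.

What is the barrier? Energies are gas-phase electronic energy, counted from the minimum on the reactant side. The structures and energies are those of the neural network potential OrbMol v2. The calculation shows a 7.1 kcal/mol barrier. The blind forecast of 7.5 kcal/mol for the barrier lies 0.4 kcal/mol over the calculated value. One initial conformer lies behind the barrier.

In the product the ring is closed, with C8-C4 of length 1.51 Å at the path's end and a C8-C2 distance of 1.48 Å in the path's last minimum. The step comes out with a reaction energy that comes to -38.9 kcal/mol from the first minimum to the last. The potential approximates ωB97M-V with def2-TZVPD.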